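`COC[C:2](=[CH2:5])[CH2:7][O:6][C:3](C)=[S:9]`

The ring in which the bonds change has six atoms, S9, C3, O6, C7, C2 and C5, and it can be traced through the drawn step: `COC[C:2](=[CH2:5])[CH2:7][O:6][C:3](C)=[S:9]>>COC[C:2]([CH2:5][S:9][C:3](C)=[O:6])=[CH2:7]`. As drawn, from left to right, this step is a [3,3] rearrangement of an O-allylic thiono compound to the S-allylic thiolo compound, drawn as one step.

Setting the two sides against each other, what has to be accounted for? S9-C5 forms and O6-C7 breaks. S9-C3 drops to a single bond and C3-O6 rises to a double bond. C2-C5 drops to a single bond and C7-C2 rises to a double bond. A methyl group sits on C3, and a methoxymethyl group sits on C2, the middle carbon of the allyl unit.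

The drawing leaves the route open. How many stages does the path take? The path runs in one stage.

How long are the two bonds at the saddle point? The optimised structure has S9-C5 at 2.50 Å and O6-C7 at 1.87 Å at the transition state. And at the ends of the path? The breaking bond starts from O6-C7 measuring 1.43 Å at the reactant end of the path, and the forming bond arrives at S9-C5 measuring 1.83 Å at the product end of the path.

Lengths of two different bonds are one measure, and a careful reader asks for a second. By bond order is meant the Wiberg bond order in the IAO basis, by charge the IAO charge, at B3LYP-D3(BJ)/def2-SVP. What are the orders of these two bonds at the saddle point? The calculation has S9-C5 with a bond order of 0.37 at the transition state and O6-C7 with a bond order of 0.45. How far has each come from where it started? S9-C5 has made 37% of its change in bond order, and O6-C7 has made 51% of its change in bond order. The two forming and breaking bonds have made 44% of their change in bond order on average.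

Where, then, between reactant and product does this point lie? This is a central transition state.

Only now does energy enter. Energies are given in free energy (low modes after Grimme, 1 atm) at M06-2X/def2-TZVP//B3LYP-D3(BJ)/def2-SVP in the gas phase and a barrier is counted from the minimum at the reactant end of the path, unless something else is named. How high is the barrier, and how much hangs on the method? One set of structures, the saddle point and the minima on both sides as optimised at B3LYP-D3(BJ)/def2-SVP, gives a barrier in free energy (low modes after Grimme, 1 atm) above the minimum at the reactant end of the path in the gas phase of 27.2 kcal/mol at B3LYP-D3(BJ)/def2-SVP, 28.6 kcal/mol at PBE0-D3(BJ)/def2-TZVP, 31.5 kcal/mol at ωB97X-D/6-311+G(d,p), 33.5 kcal/mol at ωB97X-D/def2-SVP and 34.2 kcal/mol at M06-2X/def2-TZVP.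

One question remains: where does the step end? It ends with a -10.3 kcal/mol reaction energy at M06-2X/def2-TZVP//B3LYP-D3(BJ)/def2-SVP in the gas phase, in free energy (low modes after Grimme, 1 atm), between the minima at the two ends of the path.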